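Two bonds are at issue in `C1n2c(nc(-c3ccc(cc3)-c3c(cc(cc3)N3C[C@H](CNC(=O)C)OC3=O)F)n2)C[N:5](C1)C.[CH3:2][Cl:1]>>c12nc(-c3ccc(-c4c(F)cc(N5C(O[C@@H](CNC(=O)C)C5)=O)cc4)cc3)nn1CC[N+:5]([CH3:2])(C2)C.[Cl-:1]`: N5-C2 and C2-Cl1. In the reactants, N5 is bonded to three carbons, one of a methyl group and two of its ring, and C2 is the carbon of the chloromethane, bonded to Cl1. In the products, N5-C2 is a new bond, N5 has four carbons around it and a positive formal charge, C2-Cl1 is lost, and Cl1 stands alone as chloride. Every other bond of the substrate is drawn alike on both sides. The change drawn is an SN2 attack on an alkyl halide by a tertiary amine.

How high is the saddle point between these two sides? Can one number say it, or does the answer change with the kind of energy and with the zero of the count? Some terms have to be fixed: the scale is gas-phase electronic energy, from the isolated molecules, unless noted. Both geometries and energies stem from a neural network potential, OrbMol v2.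

The bare electronic energy is the place to begin. The substrate and the chloromethane face a 32.6 kcal/mol barrier, in electronic energy, above the separate molecules. One starting conformer lies behind the barrier.

What does free energy make of this saddle point? Here one treatment has to be named: the approach of Grimme places the entropy of each vibration between that of a harmonic oscillator and that of a free rotor, closer to the rotor the softer the vibration, while zero-point energy and enthalpy stay harmonic. In the calculation, the saddle point carries a 45.5 kcal/mol barrier, in free energy (298 K, 1 atm, low modes treated after Grimme), above the isolated molecules. And what separates this number from the electronic one? The barrier from the separate molecules rises by 12.9 kcal/mol as free energy is used instead of electronic energy.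

That leaves the zero. Two molecules can be taken apart from each other, or taken as the pair that they form, so a second reference has to be asked about. In electronic energy, the saddle point then stands at a 34.8 kcal/mol barrier, in electronic energy, above the complex of the two partners. How far apart do the two zeros lie? The electronic barrier is 2.2 kcal/mol higher from the complex of the two partners than from the separate molecules. What does free energy give for this second reference? The answer is a 37.6 kcal/mol barrier, in free energy, above the complex of both partners. The potential was built to copy ωB97M-V with def2-TZVPD.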